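Two bonds have to be made in `C[CH:1]=[N+:6]=[N-:8].CN(C)C(=O)[CH:3]=[C:2](C)C>>CN(C)C(=O)[C@H:3]1[N:8]=[N:6][C@@H:1](C)[C:2]1(C)C`: C1-C2 and N8-C3. C1 is the diazo carbon and carries a methyl group, N6 is the central nitrogen and N8 the terminal one. C2 carries two methyl groups and C3 the dimethylamide group. C2-C3 drops to a single bond, and C1-N6 drops to a single bond as well. A ring of five atoms closes, made up of C1, N6, N8, C3 and C2. As drawn, from left to right, this step is a 1,3-dipolar cycloaddition of a diazo compound to an alkene. At the transition state the reacting atoms form a ring of five atoms, and the non-reacting carbonyl group on C3 is s-cis: its oxygen lies on the same side of its bond to C3 as the double bond C2-C3.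

How high is the barrier of this step? To which kind of energy does a given number belong, and from which zero is it counted? Throughout, energies are given in electronic energy at ωB97M-V/def2-TZVP//B3LYP-D3(BJ)/def2-SVP in the gas phase and a barrier is counted from the separated molecules, unless something else is named. On that footing the calculation places the saddle point at a barrier of 12.0 kcal/mol at ωB97M-V/def2-TZVP//B3LYP-D3(BJ)/def2-SVP in the gas phase, in electronic energy, above the separated molecules.

The kinds of energy can now be taken in turn. Zero-point energy comes first, and with it the step shows a barrier of 14.1 kcal/mol at ωB97M-V/def2-TZVP//B3LYP-D3(BJ)/def2-SVP in the gas phase, in electronic energy with zero-point energy, above the separated molecules. Enthalpy is next, with a barrier of 12.9 kcal/mol at ωB97M-V/def2-TZVP//B3LYP-D3(BJ)/def2-SVP in the gas phase, in enthalpy, above the separated molecules. The free energy of activation is the difference in Gibbs free energy between the transition state and the starting point, the quantity that enters the rate constant in transition-state theory. The harmonic treatment yields a barrier of 28.4 kcal/mol at ωB97M-V/def2-TZVP//B3LYP-D3(BJ)/def2-SVP in the gas phase, in free energy (harmonic, 1 atm), above the separated molecules. Seen as a shift, at B3LYP-D3(BJ)/def2-SVP in the gas phase, free energy (harmonic, 1 atm) in place of electronic energy raises the barrier, counted from the separated molecules, by 16.4 kcal/mol. Treating the low modes by Grimme's scheme yields a barrier of 28.3 kcal/mol at ωB97M-V/def2-TZVP//B3LYP-D3(BJ)/def2-SVP in the gas phase, in free energy (low modes after Grimme, 1 atm), above the separated molecules. The standard state remains. With the low modes treated in that way, the step has a barrier of 26.4 kcal/mol at ωB97M-V/def2-TZVP//B3LYP-D3(BJ)/def2-SVP in the gas phase, in free energy (low modes after Grimme, 1 M), above the separated molecules. The harmonic counterpart is a barrier of 26.5 kcal/mol at ωB97M-V/def2-TZVP//B3LYP-D3(BJ)/def2-SVP in the gas phase, in free energy (harmonic, 1 M), above the separated molecules.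

From where is the count taken? Every barrier so far starts from the separated molecules. The two partners also form a complex, the minimum at the reactant end of the path, and this minimum is a starting point of its own. Taking it as the zero, the calculation returns a barrier of 19.1 kcal/mol at ωB97M-V/def2-TZVP//B3LYP-D3(BJ)/def2-SVP in the gas phase, in electronic energy, above the complex of the two partners. The free-energy counterpart is a barrier of 21.8 kcal/mol at ωB97M-V/def2-TZVP//B3LYP-D3(BJ)/def2-SVP in the gas phase, in free energy (low modes after Grimme, 1 atm), above the complex of the two partners. What separates the two zeros? For the gap between them, counted from the complex of the two partners the barrier in electronic energy at B3LYP-D3(BJ)/def2-SVP in the gas phase is 9.5 kcal/mol higher than counted from the separated molecules. Keep basis-set superposition in mind: with a double-zeta basis, partners that sit close use each other's basis functions, so the complex and the saddle point both come out a few kcal/mol too low relative to the separated molecules.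

Where does the step lead? The step has a reaction energy of -21.2 kcal/mol at B3LYP-D3(BJ)/def2-SVP in the gas phase, in electronic energy, between the minima at the two ends of the path. The path has a reaction energy of -29.8 kcal/mol at ωB97M-V/def2-TZVP//B3LYP-D3(BJ)/def2-SVP in the gas phase, in electronic energy, between the minima at the two ends of the path.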